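The cyclopentyl member: `C1CCC([C@@H:3]([CH:1]=[CH2:2])[S:4][C:5]#[N:8])C1>>C1CCC(/[CH:3]=[CH:1]/[CH2:2][N:8]=[C:5]=[S:4])C1`. The 3-nitrophenyl member: `O=[N+]([O-])c1cccc([C@H:3]([CH:1]=[CH2:2])[S:4][C:5]#[N:8])c1>>O=[N+]([O-])c1cccc(/[CH:3]=[CH:1]/[CH2:2][N:8]=[C:5]=[S:4])c1`. Taken from left to right as drawn, the one reaction is a [3,3]-sigmatropic rearrangement of an allylic cyanate or thiocyanate to an isocyanate or isothiocyanate and so is the other.

The cyclopentyl member and the 3-nitrophenyl member have the same chain of labelled atoms. On the left-hand side of each reaction, the methylene end C2 is doubly bonded to C1, C1 is singly bonded to the stereocentre C3, C3 is bonded to the sulfur S4, S4 is bonded to C5, and C5 is triply bonded to N8. This left-hand side is an allylic thiocyanate. The right-hand side of each reaction is an allylic isothiocyanate, with sulfur as the terminal atom of the chain and a trans double bond as drawn.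

The right-hand side has a new bond, N8-C2, and S4-C3 is lost. C3-C1 rises to a double bond and C1-C2 drops to a single bond. C5-S4 rises to a double bond and N8-C5 drops to a double bond.

The one group that is changed stands on C3: a cyclopentyl ring in the cyclopentyl member, a 3-nitrophenyl ring in the 3-nitrophenyl member. On both sides of each reaction, this group sits directly on C3, an atom whose bonds change. The nitro group of the 3-nitrophenyl member stands further off, at the meta position of its ring.

What is compared throughout is the electronic reaction energy at B3LYP-D3(BJ)/def2-SVP; the same structures, those optimised in the gas phase, are used in both media; right-hand side less left-hand side, taken between the reactant and the product, each at its lowest located minimum: that is either member's reaction energy; lower means further towards the negative; at 1.0 kcal/mol or less apart, two reaction energies are too close to call. Taken in the gas phase, the reaction energy is -12.3 kcal/mol in the cyclopentyl member's case and -17.7 kcal/mol in the 3-nitrophenyl member's: the 3-nitrophenyl member is lower in reaction energy by 5.4 kcal/mol. The cyclopentyl member's reaction energy in a conductor-like polarizable continuum model of acetonitrile amounts to -10.1 kcal/mol, the 3-nitrophenyl member's to -16.0 kcal/mol; the difference comes to 5.9 kcal/mol, and the lower value belongs to the 3-nitrophenyl member. Run the 3-nitrophenyl member's reaction forwards and the cyclopentyl member's backwards, on paper: the energy of that exchange is the 3-nitrophenyl member's reaction energy less the cyclopentyl member's. From the gas phase to the conductor-like model of acetonitrile, +2.2 kcal/mol is the shift of the cyclopentyl member's reaction energy and +1.7 kcal/mol that of the 3-nitrophenyl member's; the difference between the two changes by 0.5 kcal/mol, from -5.4 kcal/mol to -5.9 kcal/mol. For 205 pairs from 147 reactions of the class, one reaction energy shifts by 2.8 kcal/mol and a pair's difference by 0.5 kcal/mol (median sizes); in eight pairs out of ten the difference changes by 1.0 kcal/mol at most; a lower member is named in the gas phase in 151 pairs; in the conductor-like model of acetonitrile that member stays lower in 136, gives way in none, and the call is too close in 15; this pair was itself counted. On a further pair from this class, the difference in the gas phase serves as the estimate in the conductor-like model of acetonitrile, to within 1.0 kcal/mol eight times out of ten; the ranking is kept in 136 of 151 ranked pairs; for a single reaction energy the median shift is 2.8 kcal/mol, two times the difference's 0.5 kcal/mol or more; agreement between the two settings is counted; the accuracy of the continuum model is a separate matter. This pair's own difference changes by 0.5 kcal/mol between the two settings, within the rule's 1.0 kcal/mol; in the gas phase as in the conductor-like model of acetonitrile, the lower reaction energy belongs to the 3-nitrophenyl member.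

How often such an estimate holds was counted on some computed cases of the class; for further cases it may hold less often.

B3LYP-D3(BJ)/def2-SVP puts the gas-phase reaction energies too low: on the same geometries ωB97M-V/def2-TZVP gives -4.4 kcal/mol for the cyclopentyl member and -8.4 kcal/mol for the 3-nitrophenyl member.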